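I start at the reactant end, with every bond as it is drawn. The reactant is `C=[C:8](C)[CH:4](O)[C-:3]=[NH2+:9]`. I read the connections one by one. C4 carries a hydroxyl group and one hydrogen. C4 is bonded to C8 on one side and to C3 on the other. C8 is the inner carbon of an isopropenyl group: it holds a methyl group and a double bond to a terminal methylene. C3 bears the formal negative charge. N9 bears the formal positive charge and two hydrogens, and it is drawn with a double bond to C3.

Now the product, `C=[C:8](C)/[C:3]([NH2:9])=[CH:4]/O`. Here C8 sits on C3. The hydroxyl group is still on C4. N9 is a plain amino group on C3.

I list what must happen. C3-C8 forms. C8-C4 breaks. C3-N9 drops to a single bond. C3-C4 rises to a double bond. The isopropenyl group moves from one carbon to its neighbour. C3, C4 and C8 are the reacting atoms, and they make a ring of three at the transition state.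

My questions. Where on the path does the transition state lie? How high is it? How do the forming bond and the breaking bond stand at the top? Does the path run through in one go?

I need conventions, so I fix them now. On energies, barriers are counted from the minimum at the reactant end of the path; unless something else is named they are given in electronic energy, in the gas phase, at B3LYP-D3(BJ)/def2-SVP. On bonding, the bond orders are of Wiberg's kind, in the IAO basis.

I step onto the path and look at the migrating carbon and its two partners. The calculation gives that at 1% of the stretch of the path in which the bonds change the electronic energy at B3LYP-D3(BJ)/def2-SVP in the gas phase is 12.7 kcal/mol above the minimum at the reactant end of the path, with C3-C8 at 2.17 Å (bond order 0.09), C8-C4 at 1.55 Å (0.93).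

Next I want the top of the profile. I keep my eyes on the same two distances. According to the calculation, the transition state lies at 32% of the stretch of the path in which the bonds change. There, at 32% of the stretch of the path in which the bonds change the electronic energy at B3LYP-D3(BJ)/def2-SVP in the gas phase is 28.7 kcal/mol above the minimum at the reactant end of the path, with C3-C8 at 1.70 Å (bond order 0.63), C8-C4 at 1.71 Å (0.62). On the question of the two bonds at the top, C3-C8 is further along than C8-C4 at the transition state. As for its place, judged by how far the bond changes have come, the transition state is central.

That gives me the height. The calculation puts the climb at a 28.7 kcal/mol barrier in electronic energy above the minimum at the reactant end of the path at B3LYP-D3(BJ)/def2-SVP in the gas phase. On the same geometries, the second treatment gives a 32.0 kcal/mol barrier in electronic energy above the minimum at the reactant end of the path at ωB97M-V/def2-TZVP//B3LYP-D3(BJ)/def2-SVP in the gas phase.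

Is there any stop on the way? The calculation finds that the path runs in one stage.

Now I go on to the far end of the stretch. I check where C8 has settled and how distant C4 is from it. The calculation gives that at 100% of the stretch of the path in which the bonds change the electronic energy at B3LYP-D3(BJ)/def2-SVP in the gas phase is -10.3 kcal/mol above the minimum at the reactant end of the path, with C3-C8 at 1.49 Å (bond order 1.02), C8-C4 at 2.31 Å (0.03).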